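Notes to self on a blind forecast for `[H]/N=[CH:8]/[N:6](N)/[C:1](N)=[N:3]\[H]>>[H]/N=[CH:8]/[NH:3]/[C:1](N)=[N:6]/N`. The forecaster saw the two drawn structures, the list of bonds that change, the method and the medium. It saw no geometry and no energy of the saddle point.

What the drawings give. The reactant is `[H]/[N:3]=[C:1](/N)[N:6](N)/[CH:8]=N/[H]` and the product is `[H]/N=[CH:8]/[NH:3]/[C:1](N)=[N:6]/N`, one molecule on each side. C8 bears a hydrogen and is doubly bonded to an outer nitrogen in both drawings. In the reactant C8 is bonded to N6, the nitrogen that also bears an amino group. In the product C8 is bonded to N3, which keeps its hydrogen. C8-N3 forms and N6-C8 breaks. C1 holds N6, N3 and its own amino group in both pictures. N6-C1 rises to a double bond, and C1-N3 drops to a single bond. The reacting atoms N6, C1, N3 and C8 make a ring of four atoms at the transition state.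

Now the forecaster's reasoning. The forecaster pictured C8 as bound to both nitrogens at once in that four-membered ring. It reasoned that the lone pair on N3 would have to bend away from its usual direction to reach C8. The forecaster concluded that such a tight ring should make the barrier high. The forecaster judged the two isomers to be close in stability. It reasoned that the transition state should therefore be central, and that C8 would sit about equally distant from N6 and N3. Both partial bonds were expected to be long.

Then the calculation, geometry to begin with. The saddle point shows lengths of 1.73 Å for C8-N3 and 1.70 Å for N6-C8 at the transition state. A word on definitions: bond orders are Wiberg bond orders in the IAO basis and charges are IAO charges, at B3LYP-D3(BJ)/def2-SVP on the data set's geometries. At the saddle point the calculation gives a bond order of 0.59 for C8-N3 at the transition state and a bond order of 0.62 for N6-C8. The two bonds to C1 come out with a bond order of 1.35 for N6-C1 and a bond order of 1.31 for C1-N3. On how far each has come: C8-N3 has made 51% of its change in bond order, and N6-C8 has made 46% of its change in bond order. For the pair, the two forming and breaking bonds have made 49% of their change in bond order on average. The calculation also gives a synchronicity of 0.95 at the transition state. The charges are 0.17 e on C8 at the transition state, -0.18 e on N6 and -0.46 e on N3.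

Energies next, with the convention up front: unless something else is named, an energy here is an electronic energy at B3LYP-D3/TZVP in the gas phase, and a barrier is counted from the reactant as the data set optimised it on its own. The energies are the RGD1 data set's own, at B3LYP-D3/TZVP; the set assigned the saddle point to this reaction with a trained classifier and reports no path followed from it at a DFT level; bond orders and charges are ours, at B3LYP-D3(BJ)/def2-SVP on the data set's geometries. For the forward step the calculation gives a barrier of 45.2 kcal/mol in electronic energy at B3LYP-D3/TZVP in the gas phase (above the reactant as the data set optimised it on its own). Between the two sides it gives a reaction energy of -2.5 kcal/mol in electronic energy at B3LYP-D3/TZVP in the gas phase (between the molecules of the two sides, each as the data set optimised it on its own). For the way back it gives a 47.8 kcal/mol reverse barrier in electronic energy at B3LYP-D3/TZVP in the gas phase (above the product as the data set optimised it on its own).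

Verdicts, guess by guess. On the height: the blind forecast of 37.0 kcal/mol for the barrier in electronic energy at B3LYP-D3/TZVP in the gas phase (above the reactant as the data set optimised it on its own) came out 8.2 kcal/mol too low. On where the saddle point stands between the two sides: the blind forecast that the transition state would be central holds: the transition state is central. On the forming bond: the blind forecast of 1.95 Å for C8-N3 at the transition state came out 0.22 Å too long. On the breaking bond: the forecast of 1.92 Å for N6-C8 came out 0.22 Å too long.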